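How close can somebody get to this step from the drawn structures alone?

Start with what the forecaster could see, and what not. It could see the structures, the bonds that change, the level and the medium, but it could see no number of the calculation. Take the same view yourself and read the reaction as drawn: `Cl[C:1]#[N+:3][N-:7]c1ccccc1.C[C:6]#[C:4]c1ccco1>>C[c:6]1[n:7](-c2ccccc2)[n:3][c:1](Cl)[c:4]1-c1ccco1`. As drawn, from left to right, this step is a 1,3-dipolar cycloaddition of a nitrile imine to an alkyne. Partner A is `Cl[C:1]#[N+:3][N-:7]c1ccccc1`, which bears C1, N3 and N7, and partner B is `C[C:6]#[C:4]c1ccco1`, which bears C4 and C6. Go through the atoms one at a time. In partner A, C1 carries the chlorine and is triply bonded to N3, N3 bears a formal plus charge, and N7 bears a formal minus charge and the phenyl ring. In partner B, C4 and C6 are the two ends of the triple bond, with the furan ring on C4 and the methyl group on C6. C1-C4 forms and N7-C6 forms, so C1, N3, N7, C6 and C4 close into a ring of five atoms in the drawn product.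

The forecaster reasoned that a dipole of this kind would be reactive, and it guessed a figure for the barrier from that. The forecaster reasoned that the new ring would make the step strongly exothermic, so the transition state should be early, with long forming bonds. It reasoned that C1 would be the electrophilic end of the dipole and N7 the nucleophilic end. It reasoned that the two partners would be matched in polarity, so C1-C4 should be the shorter forming bond and N7-C6 the longer one.

Now to the calculation, beginning with the frontier orbitals of the two molecules. The calculation places the HOMO of partner A at -6.1 eV at B3LYP-D3(BJ)/def2-SVP and the LUMO of partner A at -2.4 eV at B3LYP-D3(BJ)/def2-SVP. Next come the HOMO of partner B at -5.9 eV at B3LYP-D3(BJ)/def2-SVP and the LUMO of partner B at -0.6 eV at B3LYP-D3(BJ)/def2-SVP. Across the two molecules, the gap from the HOMO of partner B to the LUMO of partner A at B3LYP-D3(BJ)/def2-SVP, 3.4 eV, is smaller than the gap from the HOMO of partner A to the LUMO of partner B at B3LYP-D3(BJ)/def2-SVP, 5.5 eV.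

Next, the saddle point itself. The optimised structure has a single imaginary frequency of 264i cm-1, and the path runs in one stage.

How high does it stand? Barriers are counted from the separated molecules; unless something else is named they are given in electronic energy, in the gas phase, at ωB97M-V/def2-TZVP//B3LYP-D3(BJ)/def2-SVP. For the whole step, the calculation arrives at a reaction energy in electronic energy between the separate, relaxed molecules of the two sides at ωB97M-V/def2-TZVP//B3LYP-D3(BJ)/def2-SVP in the gas phase that comes to -115.7 kcal/mol. Take the saddle point apart next, into the two partners bent to their shapes there. The 7.7 kcal/mol of electronic energy to distort partner A, the 6.5 kcal/mol of electronic energy to distort partner B and the electronic interaction energy of -12.1 kcal/mol between them add up to the barrier of 2.1 kcal/mol in electronic energy above the separated molecules at B3LYP-D3(BJ)/def2-SVP in the gas phase. Of the two costs, the electronic distortion energy of partner B at B3LYP-D3(BJ)/def2-SVP in the gas phase, 6.5 kcal/mol, is smaller than that of partner A, 7.7 kcal/mol.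

Surrounding media come next. Going from the gas phase to the SMD (solvation model based on density) continuum model of acetonitrile at B3LYP-D3(BJ)/def2-SVP, in electronic energy, raises the barrier, counted from the separated molecules, by 1.7 kcal/mol. Going from the gas phase to the SMD (solvation model based on density) continuum model of toluene at B3LYP-D3(BJ)/def2-SVP, in electronic energy, raises the barrier, counted from the separated molecules, by 1.3 kcal/mol.

Now the height itself, method by method. Keeping the structures of the saddle point and of the minima on both sides as B3LYP-D3(BJ)/def2-SVP gave them, the barrier in electronic energy above the separated molecules in the gas phase is 2.1 kcal/mol at B3LYP-D3(BJ)/def2-SVP, 2.0 kcal/mol at PBE0-D3(BJ)/def2-SVP, 5.8 kcal/mol at ωB97X-D/6-311+G(d,p) and 5.8 kcal/mol at ωB97M-V/def2-TZVP. The blind forecast of 13.0 kcal/mol for the barrier in electronic energy above the separated molecules at ωB97M-V/def2-TZVP//B3LYP-D3(BJ)/def2-SVP in the gas phase was 7.2 kcal/mol too high.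

Then the geometry of the saddle point. Look at the bond to the chlorine-bearing carbon, where the calculation has C1-C4 measuring 2.35 Å at the transition state. The forecast of 2.20 Å for C1-C4 was 0.15 Å too short, which counts as a hit. The bond from the phenyl-bearing nitrogen shows N7-C6 measuring 2.53 Å. The forecast of 2.45 Å for N7-C6 was 0.08 Å too short, which counts as a hit. For scale, the path ends with C1-C4 measuring 1.43 Å at the product end of the path and N7-C6 measuring 1.37 Å.

How far have the bonds come? By bond order is meant the Wiberg bond order in the IAO basis, by charge the IAO charge, at B3LYP-D3(BJ)/def2-SVP. The two new bonds carry a C1-C4 bond order of 0.20 at the transition state and an N7-C6 bond order of 0.15. The bonds already present in the partners carry an N3-N7 bond order of 1.41, a C1-N3 bond order of 2.01 and a C4-C6 bond order of 2.49. C1-C4 has covered 16% of the way to its product bond order, and N7-C6 has covered 12% of the way to its product bond order. At the transition state, C1-C4 and N7-C6 are about equally far along, with a synchronicity of 0.86 at the transition state. C1-C4 makes up 66% of the stretching of the two forming bonds in the imaginary mode, and N7-C6 makes up 34% of the stretching of the two forming bonds in the imaginary mode. The two forming bonds have made 14% of their change in bond order on average at the transition state. As to the look of the transition state, the blind forecast that the transition state would be early holds: the saddle point is early.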